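Student: How high is the barrier of this reaction, and what does its transition state look like: `CSc1ccc(COCC#C[C@H](c2ccc(C(C)C)cc2)[OH:9])cc1.CN(C)c1cc[n+:5]([C:6](C)=O)cc1.CC(C)C(=O)[O-:7]>>CSc1ccc(COCC#C[C@H](c2ccc(C(C)C)cc2)[O:9][C:6](C)=O)cc1.CC(C)C(=O)[OH:7].CN(C)c1cc[n:5]cc1`?

Tutor: The forecaster judged the acetyl dimethylaminopyridinium to be a very good acylating agent, and it reasoned that the dimethylamino group would stabilise it somewhat. The forecaster saw the structures, the bonds that change, the method and what was asked, but no number.

The step is an acyl transfer from an acyl pyridinium ion to an alcohol, with a carboxylate taking the proton.

Now read the drawing. The substrate is a secondary alcohol, and the carbon bearing O9 also carries an aryl ring and the alkyne. In the acetyl dimethylaminopyridinium, the carbonyl carbon C6 is bonded to the ring nitrogen N5, which bears the formal positive charge. The isobutyrate bears its formal negative charge on O7. Across the arrow, O9-C6 and H9-O7 form, while C6-N5 and O9-H9 break.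

The forecaster expected the reactants to form a tight ion pair in the gas phase. It thought the barrier would come mainly from loosening that strong contact. It also expected a cost for bending the carbonyl out of conjugation with the ring nitrogen. The forecaster reasoned that the alkyne would slightly lower the nucleophilicity of O9, and it thought the same group would help the proton leave. The forecaster concluded with one figure for the barrier.

For the transition state, the forecaster pictured C6 as substantially pyramidalised. It expected the forming O9-C6 bond to remain longer than a normal single bond. The forecaster reasoned that the carboxylate would be a strong base in the gas phase, and it thought the alcohol proton would turn acidic as soon as O9 began to bond to C6. It expected O9-H9 to be clearly stretched beyond its usual length. The proton would then be in flight, and the forecaster pictured it short of a full handover to O7.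

Behind both energies and geometries stands the neural network potential OrbMol v2. The potential mimics ωB97M-V/def2-TZVPD. A small network taught on like steps at the potential's target DFT level adjusted the electronic energies and left the geometries unchanged. Gas-phase electronic energy is meant, counted from the path's first minimum; at the reactant end the molecules form one complex.

Over the whole step the calculation shows a reaction energy that comes to -9.3 kcal/mol between the path's two minima, with the products together as one complex. Reaching the saddle point requires a barrier that comes to 9.8 kcal/mol. The blind guess of 12.0 kcal/mol for the barrier lies 2.2 kcal/mol over the calculated value. The start is one located arrangement of the partners, in one conformer, which need not be the lowest.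

Take the carbon-oxygen bond that forms. The computed structure shows O9-C6 measuring 2.00 Å in the transition state. The forecast of 1.70 Å for O9-C6 is 0.30 Å shorter than the calculated value. The ester in the product shows an O9-C6 distance of 1.37 Å at the end of the path.

The Wiberg bond orders were computed with GFN2-xTB. Across the forming and breaking bonds, the computation gives O9-C6 with a bond order of 0.32 at the transition state, H9-O7 with a bond order of 0.47 and C6-N5 with a bond order of 0.84.

Turning to the ring nitrogen, next comes C6-N5 at 1.47 Å at the reactant end of the path, and with it C6-N5 at 1.52 Å in the transition structure. On the receiving oxygen the computed geometry places H9-O7 at 1.17 Å in the transition structure, with H9-O7 of length 0.98 Å at the path's end.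

Now the hydroxyl group's proton. The alcohol begins with an O9-H9 separation of 1.00 Å in the path's first minimum. The computed saddle point carries O9-H9 with a bond order of 0.36 in the transition structure and has an O9-H9 length of 1.25 Å at the transition state. The forecast of 1.15 Å for O9-H9 is 0.10 Å shorter than the calculated value. Zero-point energy is left out of the electronic energies, while a hydrogen moves in this step. The path ends with the pyridine off the carbon, and a shallow adduct in between cannot be ruled out at the reference level.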